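`CC[c:3]1o[cH:6][cH:8][cH:7]1.N#C[C:9]#[C:2]C#N`

Two bonds have to be made here: C3-C9 forms and C6-C2 forms. Nothing breaks outright. The rest is a reshuffling of bond orders. In the furan `CC[c:3]1[cH:7][cH:8][cH:6]o1`, C3-C7 drops to a single bond, and so does C8-C6, while C7-C8 between them rises to a double bond. In the alkyne `N#C[C:9]#[C:2]C#N`, C9-C2 is drawn triple at the start and double in the product.

Written with its labels, the step is `CC[c:3]1o[cH:6][cH:8][cH:7]1.N#C[C:9]#[C:2]C#N>>CC[C@:3]12O[C@H:6]([CH:8]=[CH:7]1)[C:2](C#N)=[C:9]2C#N`. C3 is the furan carbon that carries the ethyl group; C6 is the ring carbon on the other side of the oxygen and carries only a hydrogen. C9 and C2 each bear a cyano group, so the alkyne looks the same from either end. The product `CC[C@@:3]12[CH:7]=[CH:8][C@@H:6](O1)[C:2](C#N)=[C:9]2C#N` keeps the oxygen as a bridge between C3 and C6, has the new alkene at C7-C8, and holds both cyano groups on the C9-C2 double bond. At the saddle point the reacting atoms C3, C7, C8, C6, C2 and C9 form a ring of six atoms.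

What a synthetic chemist wants from a calculation on this step is plain. How high is the barrier? What does the reaction give back in energy? And how does each answer depend on the level named beside it? One convention comes ahead of any number: barriers are counted from the separated molecules; unless something else is named they are given in electronic energy, in the gas phase, at B3LYP-D3(BJ)/def2-SVP. The saddle point and the minima on both sides were optimised at that level, and every other level is a single point on those structures.

At the geometry's own level the step has an 11.0 kcal/mol barrier in electronic energy above the separated molecules at B3LYP-D3(BJ)/def2-SVP in the gas phase. The balance between the two sides is a -17.2 kcal/mol reaction energy in electronic energy between the separate, relaxed molecules of the two sides at B3LYP-D3(BJ)/def2-SVP in the gas phase.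

Now the other levels, one name at a time. The next level in line gives a 17.7 kcal/mol barrier in electronic energy above the separated molecules at B3LYP/6-31G(d)//B3LYP-D3(BJ)/def2-SVP in the gas phase. As for the shift, set against B3LYP-D3(BJ)/def2-SVP, B3LYP/6-31G(d)//B3LYP-D3(BJ)/def2-SVP raises the barrier, counted from the separated molecules, by 6.8 kcal/mol, both in electronic energy in the gas phase. The energy balance here is a -10.2 kcal/mol reaction energy in electronic energy between the separate, relaxed molecules of the two sides at B3LYP/6-31G(d)//B3LYP-D3(BJ)/def2-SVP in the gas phase.

Then comes a 9.0 kcal/mol barrier in electronic energy above the separated molecules at B3LYP-D3(BJ)/6-31G(d)//B3LYP-D3(BJ)/def2-SVP in the gas phase. In this case, set against B3LYP-D3(BJ)/def2-SVP, B3LYP-D3(BJ)/6-31G(d)//B3LYP-D3(BJ)/def2-SVP lowers the barrier, counted from the separated molecules, by 1.9 kcal/mol, both in electronic energy in the gas phase. Alongside it stands a -19.6 kcal/mol reaction energy in electronic energy between the separate, relaxed molecules of the two sides at B3LYP-D3(BJ)/6-31G(d)//B3LYP-D3(BJ)/def2-SVP in the gas phase.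

The remaining level changes both parts of the name, and the calculation returns an 8.0 kcal/mol barrier in electronic energy above the separated molecules at PBE0-D3(BJ)/def2-TZVP//B3LYP-D3(BJ)/def2-SVP in the gas phase. For the two sides it has a -24.5 kcal/mol reaction energy in electronic energy between the separate, relaxed molecules of the two sides at PBE0-D3(BJ)/def2-TZVP//B3LYP-D3(BJ)/def2-SVP in the gas phase. For the barrier, set against B3LYP-D3(BJ)/def2-SVP, PBE0-D3(BJ)/def2-TZVP//B3LYP-D3(BJ)/def2-SVP lowers the barrier, counted from the separated molecules, by 2.9 kcal/mol, both in electronic energy in the gas phase.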